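What the forecaster could see was the pair of drawn structures, the bonds that change, and the question asked; no energy, length or bond order from the calculation was in view. The starting materials are `C[N:7]=[N+:5]=[N-:9]` and `[CH2:6]=[C:1](C)CC`, and the product is `CC[C@@:1]1(C)[CH2:6][N:9]=[N:5][N:7]1C`, a five-membered ring as drawn. In the naming used below, partner A is `C[N:7]=[N+:5]=[N-:9]`, which bears N5, N7 and N9, and partner B is `[CH2:6]=[C:1](C)CC`, which bears C1 and C6. Read off the labelled reaction `C[N:7]=[N+:5]=[N-:9].CC[C:1](C)=[CH2:6]>>CC[C@:1]1(C)[N:7](C)[N:5]=[N:9][CH2:6]1`, N7 bears a methyl group and N9 is the free end of the chain of three nitrogen atoms. C1 carries an ethyl and a methyl group, and C6 is a methylene end. N7-C1 forms and N9-C6 forms, so the ring closes through these two new bonds.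

On the barrier, the forecaster reasoned that neither pairing of frontier orbitals would be strongly favoured between these two molecules. It reasoned that the two alkyl groups on C1 would push the alkene's orbitals up somewhat while also making the approach to that carbon harder, and the enthalpy of activation was expected to be on the high side for a cycloaddition. On the lengths, the forecaster expected N9-C6 to be the shorter of the two contacts at the saddle point. It reasoned that the methylene carbon should be the more open and more electrophilic site, and it mistook the free nitrogen end for the more nucleophilic end of its molecule, which in an azide is the substituted nitrogen, here N7. The forecaster thought that both contacts would still be stretched compared with the final single bonds, and that the two molecules would be distorted only slightly. From this, and from an overall release of heat, a transition state on the reactant side of the path was expected.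

Now to the computed result, beginning with geometry. The reacting atoms form a ring of five atoms at the saddle point, and the path runs in one stage. The optimised structure has N7-C1 at 2.20 Å at the transition state. For this contact, the forecast of 2.35 Å for N7-C1 came out 0.15 Å too long, which counts as a hit. The second contact appears as N9-C6 at 2.13 Å. The forecast of 2.15 Å for N9-C6 came out 0.02 Å too long, which counts as a hit. At the other end both bonds are complete, with N7-C1 at 1.48 Å at the product end of the path and N9-C6 at 1.48 Å.

How far have the bonds come at the saddle point? A convention is needed here: the charges are IAO charges and the bond orders are of Wiberg's kind, in the IAO basis, at B3LYP-D3(BJ)/def2-SVP. By this measure, the two forming bonds have made 34% of their change in bond order on average at the transition state. Regarding the position of the saddle point on the path, the blind forecast that the transition state would be early holds: the saddle point is early.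

The energies remain, and their convention is this: unless something else is named, an energy here is an enthalpy at ωB97M-V/def2-TZVP on geometries from B3LYP-D3(BJ)/def2-SVP in the gas phase, and a barrier is counted from the separated molecules. The whole step comes with a reaction energy in enthalpy between the separate, relaxed molecules of the two sides at ωB97M-V/def2-TZVP//B3LYP-D3(BJ)/def2-SVP in the gas phase that comes to -28.4 kcal/mol. The climb to the saddle point comes out as a 21.4 kcal/mol barrier in enthalpy above the separated molecules at ωB97M-V/def2-TZVP//B3LYP-D3(BJ)/def2-SVP in the gas phase. As to that height, the blind forecast of 23.0 kcal/mol for the barrier in enthalpy above the separated molecules at ωB97M-V/def2-TZVP//B3LYP-D3(BJ)/def2-SVP in the gas phase came out 1.6 kcal/mol too high, which counts as a hit.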